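The bonds at issue stand in the drawing `O=C1CC[N+:5](=[CH2:2])[N-:1]1.C/[N:7]=[CH:8]/CC(F)F>>C[N:7]1[CH2:2][N:5]2CCC(=O)[N:1]2[C@H:8]1CC(F)F`: C2-N7 forms and N1-C8 forms, two new bonds in all. C2-N5 drops to a single bond, and N7-C8 drops to a single bond. No bond is lost altogether.

As drawn, from left to right, this step is a 1,3-dipolar cycloaddition of an azomethine imine to an imine.

Which atoms meet? C2 is the methylene carbon double-bonded to N5, and N5 bears the positive formal charge. N1 is bonded to N5 and to the carbonyl carbon, and it bears the negative formal charge. In the second molecule, N7 carries the methyl group and is double-bonded to C8, and C8 carries the difluoroethyl chain. Joining C2 to N7 and N1 to C8 closes a ring of five atoms in the product: N7, C2, N5, N1 and C8.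

Where do the structures come from? The saddle point and the minima on both sides were optimised at B3LYP-D3(BJ)/def2-SVP in gas phase, and the transition state is exo. Each other level enters as a single point on those structures. Three things stay open: how high is the barrier at each level, what is the reaction energy at each level, and how far does each barrier lie from the one at the geometry's own level?

How high is the barrier where the structures were found? Unless the sentence names something else, read every energy as electronic energy at B3LYP-D3(BJ)/def2-SVP in the gas phase and every barrier as measured from the separated molecules. The calculation finds a 7.4 kcal/mol barrier at B3LYP-D3(BJ)/def2-SVP in the gas phase, in electronic energy, above the separated molecules.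

What do the single points give? Three of the other levels share one basis set. The first of them yields a 17.7 kcal/mol barrier at B3LYP/6-31G(d)//B3LYP-D3(BJ)/def2-SVP in the gas phase, in electronic energy, above the separated molecules. The second comes to a 7.9 kcal/mol barrier at B3LYP-D3(BJ)/6-31G(d)//B3LYP-D3(BJ)/def2-SVP in the gas phase, in electronic energy, above the separated molecules. The third brings an 8.0 kcal/mol barrier at M06-2X/6-31G(d)//B3LYP-D3(BJ)/def2-SVP in the gas phase, in electronic energy, above the separated molecules.

Two levels remain, and they leave that basis set. One of them yields a 10.3 kcal/mol barrier at PBE0-D3(BJ)/def2-TZVP//B3LYP-D3(BJ)/def2-SVP in the gas phase, in electronic energy, above the separated molecules. The other comes to a 7.9 kcal/mol barrier at ωB97X-D/def2-SVP//B3LYP-D3(BJ)/def2-SVP in the gas phase, in electronic energy, above the separated molecules.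

What reaction energy stands beside these barriers? Opening this series is a reaction energy of -33.6 kcal/mol at B3LYP-D3(BJ)/def2-SVP in the gas phase, in electronic energy, between the separate, relaxed molecules of the two sides. The first of the three levels on the shared basis set yields a reaction energy of -22.1 kcal/mol at B3LYP/6-31G(d)//B3LYP-D3(BJ)/def2-SVP in the gas phase, in electronic energy, between the separate, relaxed molecules of the two sides. Then comes a reaction energy of -31.1 kcal/mol at B3LYP-D3(BJ)/6-31G(d)//B3LYP-D3(BJ)/def2-SVP in the gas phase, in electronic energy, between the separate, relaxed molecules of the two sides, and the third brings a reaction energy of -38.8 kcal/mol at M06-2X/6-31G(d)//B3LYP-D3(BJ)/def2-SVP in the gas phase, in electronic energy, between the separate, relaxed molecules of the two sides. Of the remaining two levels, one yields a reaction energy of -33.4 kcal/mol at PBE0-D3(BJ)/def2-TZVP//B3LYP-D3(BJ)/def2-SVP in the gas phase, in electronic energy, between the separate, relaxed molecules of the two sides. The other comes to a reaction energy of -42.7 kcal/mol at ωB97X-D/def2-SVP//B3LYP-D3(BJ)/def2-SVP in the gas phase, in electronic energy, between the separate, relaxed molecules of the two sides.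

How far does each barrier lie from the one at the geometry's own level? Take the levels in the same order, beginning with the shared basis set: from B3LYP-D3(BJ)/def2-SVP to B3LYP/6-31G(d)//B3LYP-D3(BJ)/def2-SVP the barrier, counted from the separated molecules, rises by 10.3 kcal/mol; both barriers are in electronic energy in the gas phase. Then, from B3LYP-D3(BJ)/def2-SVP to B3LYP-D3(BJ)/6-31G(d)//B3LYP-D3(BJ)/def2-SVP the barrier, counted from the separated molecules, moves by 0.5 kcal/mol: the two values count as about the same; both barriers are in electronic energy in the gas phase. For the third of these levels, from B3LYP-D3(BJ)/def2-SVP to M06-2X/6-31G(d)//B3LYP-D3(BJ)/def2-SVP the barrier, counted from the separated molecules, moves by 0.6 kcal/mol: the two values count as about the same; both barriers are in electronic energy in the gas phase.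

That leaves the last two levels. For the first of them, from B3LYP-D3(BJ)/def2-SVP to PBE0-D3(BJ)/def2-TZVP//B3LYP-D3(BJ)/def2-SVP the barrier, counted from the separated molecules, rises by 2.9 kcal/mol; both barriers are in electronic energy in the gas phase. Finally, from B3LYP-D3(BJ)/def2-SVP to ωB97X-D/def2-SVP//B3LYP-D3(BJ)/def2-SVP the barrier, counted from the separated molecules, moves by 0.5 kcal/mol: the two values count as about the same; both barriers are in electronic energy in the gas phase.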